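`COC(=O)[N:5]=[N+:7]=[N-:4].FC(F)C[C:8]#[CH:1]>>COC(=O)[n:5]1[n:7][n:4][cH:1][c:8]1CC(F)F`

`COC(=O)[N:5]=[N+:7]=[N-:4].FC(F)(F)C[C:8]#[CH:1]>>COC(=O)[n:5]1[n:7][n:4][cH:1][c:8]1CC(F)(F)F`

As drawn, from left to right, either reaction is a 1,3-dipolar cycloaddition of an azide to an alkyne.

One atom separates the two drawings: where the difluoromethyl member has a hydrogen on the end carbon of the alkyne's side chain, the trifluoromethyl member has a third fluorine. Everything else is shared. The azide is the same molecule in both reactions, a chain of three nitrogens running N5, N7, N4, with a methyl ester on N5 and N4 as the open end. The alkyne has its triple bond at the end of the chain: C1 carries a hydrogen, and C8 carries a methylene that links it to the fluorinated carbon. Two new bonds form in each reaction, N5-C8 and N4-C1, and no bond breaks as drawn. C8-C1 starts as a triple bond and ends as a bond of the ring; N7-N4 starts as a double bond and also ends in the ring. The changed group stands on no reacting atom and next to none: the methylene lies between it and C8. Each product is a triazole, a five-membered ring of three nitrogens and two carbons. Around that ring the atoms run N5, N7, N4, C1, C8, with the ester on N5, a hydrogen on C1, and the fluorinated side chain on C8.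

A gap is called only where it is larger than 1.0 kcal/mol; no structure is optimised anew for either level: the geometries are those of B3LYP-D3(BJ)/def2-SVP; for either member a barrier is the height above the separated molecules; every barrier below is an electronic energy in the gas phase. The difluoromethyl member comes to a barrier of 11.5 kcal/mol at B3LYP-D3(BJ)/def2-SVP, the trifluoromethyl member to one of 12.7 kcal/mol; the gap is 1.2 kcal/mol, and the lower barrier is the difluoromethyl member's. The difluoromethyl member's barrier stands at 18.9 kcal/mol and the trifluoromethyl member's at 20.3 kcal/mol at ωB97M-V/def2-TZVP; the gap is 1.4 kcal/mol, and the lower barrier is the difluoromethyl member's. Set against B3LYP-D3(BJ)/def2-SVP, ωB97M-V/def2-TZVP moves the difluoromethyl member's barrier by +7.4 kcal/mol and the trifluoromethyl member's by +7.6 kcal/mol; the gap between the two, counted as the trifluoromethyl member's barrier less the difluoromethyl member's, changes from +1.2 kcal/mol to +1.4 kcal/mol, by 0.2 kcal/mol. Over 420 counted pairs, made of 327 reactions of this class, a barrier's move has a median size of 6.0 kcal/mol, a gap's move one of 0.4 kcal/mol, and eight of ten gaps move by no more than 0.7 kcal/mol; the order that is called at B3LYP-D3(BJ)/def2-SVP, in 226 pairs, stands at ωB97M-V/def2-TZVP in 192, is turned round in 1 and is too close to call in 33; this pair is among those counted. When a further pair of the class is taken up, the estimate of the gap at ωB97M-V/def2-TZVP is the gap at B3LYP-D3(BJ)/def2-SVP, to within 0.7 kcal/mol in eight cases of ten; against a gap's 0.4 kcal/mol, a barrier's own median move is 6.0 kcal/mol: twice as much or more; none of these numbers says how accurate either level is. Here the gap moves by 0.2 kcal/mol, which is within the allowance of 0.7 kcal/mol; the difluoromethyl member has the lower barrier at B3LYP-D3(BJ)/def2-SVP and at ωB97M-V/def2-TZVP alike: the order holds.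

How often such an estimate holds was counted on some computed cases of the class; for further cases it may hold less often.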